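In the reaction `CC(C)(C)[C:8]1=[CH:3][C@H:4](C)[C:2](=O)[O:6][CH2:7]1>>CC(C)(C)[C:8](/[CH:3]=[CH:4]\C)=[CH2:7].O=[C:2]=[O:6]`, a tert-butyl group sits on the alkene carbon C8, and a methyl group sits on the stereocentre C4, next to the carbonyl carbon C2. As drawn, from left to right, this step is a retro-hetero-Diels-Alder loss of carbon dioxide from a 3,6-dihydro-2-pyranone to a diene. The reactant `C[C@H:4]1[CH:3]=[C:8](C(C)(C)C)[CH2:7][O:6][C:2]1=O` has a six-membered ring of five carbons and one oxygen, running C8, C3, C4, C2, O6, C7 and back to C8. C8 and C3 share the one carbon-carbon double bond of the ring, and C3 carries one hydrogen. C4 carries one hydrogen beside its methyl group and links C3 to C2. C2 bears the exocyclic carbonyl oxygen and is bonded to the ring oxygen O6, and these atoms make up the ester group. O6 is bonded to the methylene carbon C7, which is bonded to C8. Two ring bonds break in this step: C4-C2, between the stereocentre and the carbonyl carbon, and C7-O6, between the ring oxygen and the methylene carbon. These two bonds flank O6-C2, so the ring opens into two fragments. The four carbons C7, C8, C3 and C4 become the diene `[CH2:7]=[C:8](/[CH:3]=[CH:4]\C)C(C)(C)C`: C8-C7 rises to a double bond, C4-C3 rises to a double bond, and C3-C8 drops to a single bond. In this diene C7 is a methylene end, and across the new double bond at C3 and C4 the methyl group and C8 are drawn cis. O6-C2 rises to a double bond, and C2 leaves with both oxygens as carbon dioxide, `O=C=O`. The geometries come from B3LYP-D3(BJ)/def2-SVP; the barriers, electronic energies in the gas phase, count from the reactant at its lowest located minimum. From B3LYP-D3(BJ)/def2-SVP to B3LYP-D3(BJ)/def2-TZVP this step's barrier goes from 45.8 kcal/mol to 43.0 kcal/mol: by -2.8 kcal/mol. Of its class 476 steps are computed alike: for them that move has a median of -2.9 kcal/mol, and eight of ten lie between -3.5 kcal/mol and -2.3 kcal/mol: this step lies inside that span. Add the class's median to a barrier at B3LYP-D3(BJ)/def2-SVP: in eight of ten or more of these steps the sum lay within 0.6 kcal/mol of the barrier at B3LYP-D3(BJ)/def2-TZVP; on a next step of the class allow for as much. This step's own sum, 42.9 kcal/mol, misses its barrier at B3LYP-D3(BJ)/def2-TZVP by 0.1 kcal/mol: within the allowance. With the geometries unchanged, a better level, ωB97M-V/def2-TZVP, gives this step a barrier of 52.3 kcal/mol.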